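`CO[C:1]1=[C:6](OC)[C@H:5]([Si](C)(C)C)[C:2]1=O`

The bonds to be made and broken all lie among the labelled atoms C1, C2, C5 and C6 of the reaction `CO[C:1]1=[C:6](OC)[C@H:5]([Si](C)(C)C)[C:2]1=O>>CO[C:1](/[C:6](OC)=[CH:5]\[Si](C)(C)C)=[C:2]=O`. As drawn, from left to right, this step is an electrocyclic ring opening of a cyclobutenone to a vinylketene. C2-C5 breaks. C2-C1 rises to a double bond, C6-C5 rises to a double bond, and C1-C6 drops to a single bond. No new bond joins two atoms that stand unbonded in the reactant. The reactant `CO[C:1]1=[C:6](OC)[C@H:5]([Si](C)(C)C)[C:2]1=O` is a four-membered carbon ring of C1, C2, C5 and C6, with a ketone carbonyl at C2 and a ring double bond between C1 and C6. C1 and C6 each carry a methoxy group. C5 carries one hydrogen and a trimethylsilyl group, and as drawn it is a stereocentre. The product `CO[C:1](=[C:2]=O)/[C:6](=[CH:5]\[Si](C)(C)C)OC` is an open chain. C2 stands at its end, doubly bonded to its oxygen and to C1. At the other end of the chain, C5 keeps its hydrogen and its trimethylsilyl group as a vinylic carbon. As drawn, the trimethylsilyl group and C1 stand on the same side of the C6-C5 double bond.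

All energies are electronic energies in the gas phase; each reaction energy is taken between the reactant and the product, each at its lowest located minimum; one set of geometries, optimised at B3LYP-D3(BJ)/def2-SVP, serves both levels. At B3LYP-D3(BJ)/def2-SVP this step's reaction energy is 10.8 kcal/mol; at B3LYP-D3(BJ)/def2-TZVP it is 9.0 kcal/mol: the reaction energy shifts by -1.8 kcal/mol. Among the 919 steps counted for this class, the median shift is -1.8 kcal/mol and eight of ten fall between -2.9 kcal/mol and -0.7 kcal/mol; this step is among those counted and lies inside that span. As to a further step of the class, the reaction energy at B3LYP-D3(BJ)/def2-TZVP is estimated as the one at B3LYP-D3(BJ)/def2-SVP less 1.8 kcal/mol, give or take 1.1 kcal/mol, that span's farthest reach from its median; what the margin covers is the shift's spread among the counted steps, not the error of either level. On this step 10.8 kcal/mol less 1.8 kcal/mol gives 9.0 kcal/mol, which is the value computed at B3LYP-D3(BJ)/def2-TZVP to the tenth.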